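The forecaster thought first of a dipole adding across an alkene to close a five-membered ring. Before going on with that, I pin down the drawn structures, so I can follow the labels later. Partner A is `C=CC[N+:4](=[CH2:2])[O-:1]`, which bears O1, C2 and N4, and partner B is `[CH2:6]=[CH:3]OC(=O)OC`, which bears C3 and C6. The labelled reaction is `C=CC[N+:4](=[CH2:2])[O-:1].COC(=O)O[CH:3]=[CH2:6]>>C=CC[N:4]1[CH2:2][CH2:6][C@H:3](OC(=O)OC)[O:1]1`. In partner A, N4 carries the allyl group, the formal positive charge and a double bond to the methylene carbon C2, and O1 carries the formal negative charge. In partner B, C3 bears the carbonate oxygen and C6 is the terminal methylene carbon. Two bonds form: C2-C6 forms and O1-C3 forms. C2-N4 drops to a single bond, and C6-C3 drops to a single bond. The product is `C=CC[N:4]1[CH2:2][CH2:6][C@H:3](OC(=O)OC)[O:1]1`, a five-membered ring made of O1, N4, C2, C6 and C3.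

Now the forecaster's line of thought. The forecaster reasoned that the oxygen on C3 would push electron density into the double bond, so that C6 should be the richer end. It reasoned that C2 would be open and electrophilic, and that O1 would be the nucleophilic end. From this one would expect the carbon-carbon contact to be the tighter of the two at the saddle point. The forecaster argued that the oxygen-carbon contact should be the longer one, since it would form at the substituted carbon and would be more polar. The forecaster judged that bond making would be about midway at the saddle point, which it would then call central. On the energy, the forecaster thought that the carbonate oxygen would help while the carbonyl would take some of that help back. It reasoned that the barrier should therefore be that of an ordinary addition of this type with this kind of functional.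

On to the calculation, geometry first. The reacting atoms form a ring of five atoms at the saddle point, and the approach is exo. The optimised saddle point has a single imaginary frequency of 422i cm-1. In that structure I find C2-C6 measuring 2.14 Å at the transition state. The forecast of 2.15 Å for C2-C6 came out 0.01 Å too long, which counts as a hit. For scale, the finished ring has C2-C6 measuring 1.53 Å at the product end of the path. The other new contact shows up as O1-C3 measuring 2.13 Å at the transition state. On this second distance, the forecast of 2.35 Å for O1-C3 came out 0.22 Å too long. The ring in the product has O1-C3 measuring 1.41 Å at the product end of the path.

Next question: how far has the bonding come at this point? A note on definitions for later: the charges are IAO charges and the bond orders are of Wiberg's kind, in the IAO basis, at B3LYP-D3(BJ)/def2-SVP. For the carbon-carbon contact, C2-C6 has made 42% of its change in bond order at the transition state. For the oxygen-carbon contact, O1-C3 has made 32% of its change in bond order. Averaging is done for me: on average the two forming bonds stand at 37% of their change in bond order. The old bonds of the two partners are worth a look too: the calculation has C2-N4 with a bond order of 1.36, C6-C3 with a bond order of 1.50 and N4-O1 with a bond order of 1.21. As to where the saddle point lies on the path, the blind forecast that the transition state would be central does not hold: the transition state is early.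

How high is the climb? Convention to remember: barriers are counted from the separated molecules; unless something else is named they are given in electronic energy, in the gas phase, at ωB97M-V/def2-TZVP//B3LYP-D3(BJ)/def2-SVP. A split of the barrier into parts is available at the geometry level: the 13.3 kcal/mol of electronic energy to distort partner A, the 11.1 kcal/mol of electronic energy to distort partner B and the electronic interaction energy of -18.8 kcal/mol between them add up to the barrier of 5.6 kcal/mol in electronic energy above the separated molecules at B3LYP-D3(BJ)/def2-SVP in the gas phase. The functional matters for the figure I quote, so I keep the cheap values apart from the reference one. One single-point check gives an 11.7 kcal/mol barrier in electronic energy above the separated molecules at ωB97X-D/6-311+G(d,p)//B3LYP-D3(BJ)/def2-SVP in the gas phase. The whole addition comes with a -42.5 kcal/mol reaction energy in electronic energy between the separate, relaxed molecules of the two sides at ωB97M-V/def2-TZVP//B3LYP-D3(BJ)/def2-SVP in the gas phase. The reference value for my notes is an 11.9 kcal/mol barrier in electronic energy above the separated molecules at ωB97M-V/def2-TZVP//B3LYP-D3(BJ)/def2-SVP in the gas phase. The blind forecast of 15.0 kcal/mol for the barrier in electronic energy above the separated molecules at ωB97M-V/def2-TZVP//B3LYP-D3(BJ)/def2-SVP in the gas phase came out 3.1 kcal/mol too high.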